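The question: how high is the barrier of the step `C[C:5](=O)[C@:8]1(C)[CH:3]=[CH:4][C:9]([N+](=O)[O-])=[CH:6]1>>C[C:5](=O)[C@H:3]1[C:8](C)=[CH:6][C:9]([N+](=O)[O-])=[CH:4]1`, how long are its two changing bonds at the transition state, and where on the path does that transition state stand?

The forecaster could see the structures and the bonds that change. It could see no number of the calculation. In the reactant, a five-membered ring carries an acetyl group and a methyl group on C8 and a nitro group on C9, and C5 is the carbonyl carbon of the acetyl group. C5-C8 breaks and C5-C3 forms, so the acetyl group ends on the neighbouring ring carbon C3. The methyl group stays on C8 and the nitro group stays on C9. C8-C6 and C4-C9 each rise to a double bond, and C3-C4 and C9-C6 each drop to a single bond.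

As drawn, from left to right, this step is a [1,5]-sigmatropic shift of an acyl group around a cyclopentadiene ring.

The forecaster pictured C5 bridging C8 and C3 at the transition state. It reasoned that the carbonyl of the acetyl group should interact with the ring pi system during that bridging, and that this should make the step easier. It thought the nitro group on C9 would neither help nor hinder much. The forecaster judged that these points should give its estimate of the barrier. It assumed that the methyl group on the quaternary carbon C8 would help to loosen C5-C8. It expected the two partial bonds to have closely spaced lengths, with the breaking bond C5-C8 slightly longer than the forming bond C5-C3. It expected a central transition state because the change should be close to thermoneutral.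

Now to the calculation. The path runs in one stage, and the saddle point on it has a single imaginary frequency of 472i cm-1.

Energies are given in electronic energy at ωB97M-V/def2-TZVP//B3LYP-D3(BJ)/def2-SVP in the gas phase and a barrier is counted from the reactant at its lowest located minimum, unless something else is named. The climb to that saddle point comes out as a barrier of 20.3 kcal/mol in electronic energy above the reactant at its lowest located minimum at ωB97M-V/def2-TZVP//B3LYP-D3(BJ)/def2-SVP in the gas phase; the blind forecast of 23.0 kcal/mol for the barrier in electronic energy above the reactant at its lowest located minimum at ωB97M-V/def2-TZVP//B3LYP-D3(BJ)/def2-SVP in the gas phase turned out 2.7 kcal/mol too high. Between the two ends of the step stands a reaction energy that comes to -2.6 kcal/mol in electronic energy between the reactant and the product, each at its lowest located minimum at ωB97M-V/def2-TZVP//B3LYP-D3(BJ)/def2-SVP in the gas phase.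

The geometry comes next, starting with the new bond. The computed path closes with C5-C3 at 1.55 Å at the product end of the path. The saddle point has C5-C3 at 1.96 Å at the transition state; the forecast of 2.15 Å for C5-C3 turned out 0.19 Å too long. The breaking bond starts from C5-C8 at 1.57 Å at the reactant end of the path. At the saddle point the same bond stands as C5-C8 at 1.96 Å at the transition state; the forecast of 2.22 Å for C5-C8 turned out 0.26 Å too long. C5-C3 at the transition state, 1.96 Å, and C5-C8, 1.96 Å, are about the same.

The electronic picture of the saddle point is the remaining part of the answer. The bond orders are of Wiberg's kind, in the IAO basis and the charges are IAO charges, at B3LYP-D3(BJ)/def2-SVP. The two bonds at the acetyl carbon show a bond order of 0.38 for C5-C3 at the transition state and a bond order of 0.39 for C5-C8. Of the ring bonds, the calculation has a bond order of 1.33 for C8-C6 and a bond order of 1.36 for C4-C9. Beside them stand a bond order of 1.38 for C3-C4 and a bond order of 1.38 for C9-C6.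

The acetyl carbon appears as C5 with a charge of 0.39 e at the reactant end of the path and C5 with a charge of 0.41 e at the transition state. The ring carbon it leaves appears as C8 with a charge of -0.01 e at the reactant end of the path and C8 with a charge of 0.01 e at the transition state. The ring carbon it reaches appears as C3 with a charge of -0.14 e at the reactant end of the path and C3 with a charge of -0.15 e at the transition state.

The imaginary mode divides its motion between the two bonds: C5-C3 makes up 51% of the stretching of the two forming and breaking bonds in the imaginary mode, and C5-C8 makes up 49% of the stretching of the two forming and breaking bonds in the imaginary mode. In terms of bond order, C5-C3 stands at 40% of its change in bond order at the transition state, and C5-C8 stands at 58% of its change in bond order.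

On the position of the saddle point, the two forming and breaking bonds have made 49% of their change in bond order on average; the blind forecast that the transition state would be central holds: this is a central transition state.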